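The first reaction is `C[N:12]=[CH2:4].NC(=O)[C:2](=[O:5])[CH3:10]>>C[N:12]([O:5][C:2](C(N)=O)=[CH2:10])[CH3:4]`, and the second reaction is `O[CH:13]=[CH2:9].C=[CH:14][NH:1]C>>C=[CH:14][CH2:9][C@H:13](O)[NH:1]C`.

The first reaction begins with an imine, `[CH2:4]=[N:12]C`, and a keto amide, `[CH3:10][C:2](=[O:5])C(N)=O`. In the imine a methylene carbon, C4, is joined by a double bond to N12, and N12 also carries a methyl group. The keto amide is a chain of three carbons: the methyl carbon C10, the ketone carbon C2 with its oxygen O5, and the carbon of a primary amide group. H10 is one of the hydrogens of that methyl group. The bonds to hydrogen of the keto amide sit on the methyl carbon and on the amide nitrogen; those of the imine sit on its methylene carbon and on its methyl group. Two bonds form and one breaks: C4-H10 forms, N12-O5 forms, and C10-H10 breaks. H10 passes from C10 to C4, and O5 takes up a bond to N12. In the same step C2-C10 rises to a double bond, C2-O5 drops to a single bond, and C4-N12 drops to a single bond. The atoms C4, N12, O5, C2, C10 and H10 make up a ring of six atoms at the transition state. In the product, `[CH2:10]=[C:2]([O:5][N:12](C)[CH3:4])C(N)=O`, N12 bears O5 and two methyl groups, one of them built from C4 and H10. O5 is attached to C2, and C2 carries a terminal methylene, C10, through its new double bond. The amide group stands on C2 in the product just as it stood in the keto amide. Each barrier is counted from the separated molecules; all stand at ωB97M-V/def2-TZVP on geometries from B3LYP-D3(BJ)/def2-SVP in the gas phase. Zero-point and thermal terms come from a frequency calculation at B3LYP-D3(BJ)/def2-SVP, at 298.15 K. The first reaction's barrier in kcal/mol: electronic energy 58.2; with zero-point energy 58.2; enthalpy 57.2; free energy (harmonic, 1 atm) 70.8; free energy (low modes after Grimme, 1 M) 69.3.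

The second reaction begins with an enol, `[CH2:9]=[CH:13]O`, and an enamine, `C=[CH:14][NH:1]C`. In the enol a hydroxyl group sits on C13, which is joined by a double bond to the methylene carbon C9. In the enamine the inner carbon of a vinyl group, C14, is bonded to N1, and N1 carries a methyl group and a hydrogen. Two bonds form and one breaks: C14-C9 forms, N1-C13 forms, and N1-C14 breaks. C13-C9 drops to a single bond. The atoms C13, C9, C14 and N1 make up a ring of four atoms at the transition state. The vinyl group of the enamine ends on C9, and the nitrogen ends on C13. In the product, `C=[CH:14][CH2:9][C@H:13](O)[NH:1]C`, C13 is a stereocentre that bears a hydroxyl group, a methylamino group, a hydrogen and an allyl chain. C14 still has its double bond to the terminal methylene. Every hydrogen stays on the atom that bears it at the start, on carbon, on oxygen and on nitrogen alike. The barrier of the second reaction, kind by kind, in kcal/mol: 58.9 (electronic energy), 60.2 (with zero-point energy), 59.0 (enthalpy), 72.9 (free energy, harmonic, 1 atm), 71.1 (free energy, low modes after Grimme, 1 M). At 298.15 K a move of the standard state from 1 atm to 1 M takes 1.9 kcal/mol (RT ln 24.46) off both free-energy barriers: two molecules become one saddle point in each reaction. Apart from the standard state, the last step moves the first reaction's barrier by about +0.5 and the second's by about 0.0 kcal/mol: the low modes' treatment after Grimme.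

The two drawings share some features. In both reactions a nitrogen atom takes up a new bond, to an oxygen atom in the first reaction and to a carbon atom in the second reaction. In both, the reacting atoms close a ring at the transition state, of six atoms in the first reaction and of four in the second reaction. The carbon-carbon double bonds differ in their history: the first reaction builds one out of the methyl carbon and the ketone carbon of the keto amide, while the second reaction gives up the one of the enol and carries the vinyl one of the enamine into the product. A carbon-oxygen double bond stands in the drawings of the first reaction alone, in the keto amide at the start and in its amide group at the end. Read across the two drawings, one or more of the bonds that form or break in the first reaction end at a hydrogen atom, in the second reaction none does; both start from two molecules and end as one; the two are paired because their electronic barriers lie within 5.0 kcal/mol, their heavy atoms within three, they share no molecule and are not of one class. The two barriers, within 1.0 kcal/mol of each other in electronic energy, lie 1.8 kcal/mol apart in free energy (low modes after Grimme, 1 M), the second reaction's the higher. Zero-point energy gives -1.3, the step to enthalpy +0.2, the step to free energy -0.3 and the last step +0.3 kcal/mol to the first reaction's barrier less the second's: in sum -1.1 kcal/mol, from -0.7 kcal/mol in electronic energy to -1.8 kcal/mol in free energy (low modes after Grimme, 1 M); a plus raises the first reaction's barrier against the second's. No other step moves the gap as far as zero-point energy does; in 57 of every 100 pairs of this kind (a hydrogen at the changing bonds in one reaction alone; both from two molecules to one) chosen as this one is, computed alike, in which one step leads at all, the same step leads. With zero-point energy the first reaction's barrier changes by 0.0 and the second reaction's by +1.3 kcal/mol: the lower step is the first reaction's. In the keto amide, C10-H10 is a bond of the methyl group that stands on the ketone carbon C2. Counted off the drawings, the first reaction has ten bonds to hydrogen at its start and the second eleven. Above 2,500 cm-1 the first reaction has ten modes in the two separate molecules and nine at the saddle point, the second eleven and eleven; in both the first count equals the number of bonds to hydrogen atoms; in the first reaction one bond to hydrogen breaks, C10-H10, and one such mode is missing at the saddle point; in the second reaction none breaks and none is missing. Of the two zero-point steps the modes above 2,500 cm-1 give -4.1 in the first reaction and -0.4 kcal/mol in the second, the lower in the first reaction; all other modes together give +4.1 in the first and +1.7 kcal/mol in the second. In the first reaction all other modes together give back about what the modes above 2,500 cm-1 take. As in 67 of 100 pairs of this kind, the reaction with a hydrogen among the atoms whose bonds form or break has the lower zero-point step; this share is counted over all pairs of the kind, and asks only which zero-point step is the lower.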